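`Clc1ccccc1[C:7]1=[CH:5][CH2:9]O[CH2:3]1>>Clc1ccccc1-[c:7]1[cH:5][cH:9]o[cH:3]1.[H][H]`

`FC(F)(F)O[C:7]1=[CH:5][CH2:9]O[CH2:3]1>>FC(F)(F)O[c:7]1[cH:5][cH:9]o[cH:3]1.[H][H]`

The two reactions drawn here belong to one class: read from left to right, each is a loss of dihydrogen from a five-membered ring (a 1,4-elimination across the ring).

One change between the two structures: the group on C7. The 2-chlorophenyl member has a benzene ring bonded to C7 through one ring carbon, with chlorine on the neighbouring ring carbon. The trifluoromethoxy member has an oxygen on C7, and that oxygen carries a carbon with three fluorines. Everything else is the same. Each reactant is a five-membered ring of four carbons and one oxygen: C7 is double-bonded to C5, C5 is bonded to C9, C9 to the ring oxygen, the ring oxygen to C3, and C3 back to C7. C9 and C3 are methylene carbons, one on each side of the ring oxygen. In both members the H9-H3 bond forms, while the H9-C9 and C3-H3 bonds break. In the ring as drawn, C9-C5 and C7-C3 rise to double bonds and C5-C7 drops to a single bond. The changed group sits on C7, which keeps its bonded atoms: C7 is bonded directly to C3, which loses H3, and lies two bonds from C9, through C5. The products are dihydrogen and a furan that still carries the member's group on C7.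

A barrier means, for both members, the height above the reactant at its lowest located minimum; the barriers are given in electronic energy, all of them at B3LYP-D3(BJ)/def2-SVP; the geometries come from the gas phase for both media; a gap is called only where it is larger than 1.0 kcal/mol. The barriers in the gas phase are 50.4 kcal/mol for the 2-chlorophenyl member and 52.6 kcal/mol for the trifluoromethoxy member: the two lie 2.2 kcal/mol apart, and the 2-chlorophenyl member has the lower barrier. In a conductor-like polarizable continuum model of acetonitrile one finds a barrier of 50.7 kcal/mol for the 2-chlorophenyl member and of 52.8 kcal/mol for the trifluoromethoxy member: the 2-chlorophenyl member has the lower barrier, by 2.1 kcal/mol. With the change of medium the 2-chlorophenyl member's barrier moves by +0.3 kcal/mol and the trifluoromethoxy member's by +0.2 kcal/mol; with its sign, as the trifluoromethoxy member's barrier less the 2-chlorophenyl member's, the gap reads +2.2 kcal/mol and then +2.1 kcal/mol: a move of 0.1 kcal/mol. Among 213 counted pairs that 178 reactions of the class form, barriers move by 0.6 kcal/mol in the median, gaps by 0.1 kcal/mol, each taken without its sign; in eight of ten pairs the gap moves by 0.2 kcal/mol at most; counted over the 60 pairs whose gap is called in the gas phase: the same order in the conductor-like model of acetonitrile in 53, the other order in none, too close to call in 7; the count takes in this pair too. Turning to a further pair of the class, what the gap is in the gas phase serves as the estimate in the conductor-like model of acetonitrile, and eight of ten stay within 0.2 kcal/mol of that; against a gap's 0.1 kcal/mol, a barrier's own median move is 0.6 kcal/mol: twice as much or more; what is counted is what the change of medium does to a pair's gap, not the error of the continuum model. For this pair the gap's move is 0.1 kcal/mol: within the 0.2 kcal/mol that covers eight cases of ten; the order of the two holds, with the 2-chlorophenyl member the lower in the gas phase as in the conductor-like model of acetonitrile.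

How often such an estimate holds was counted on some computed cases of the class; for further cases it may hold less often.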